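`O=[C:3]=[CH:1]F.N#Cc1cccc([CH:7]=[O:4])c1`

Both reactions start from the same aldehyde, `N#Cc1cccc([CH:7]=[O:4])c1`, and in both its carbonyl group meets a ketene. C7 is the aldehyde carbon and O4 its oxygen; C1 and C3 are the two ketene carbons, with C3 the one double-bonded to oxygen. The bond changes are common to the pair as well: C1-C7 forms, C3-O4 forms, C1-C3 drops to a single bond and C7-O4 drops to a single bond. The drawn product in each case holds a four-membered ring of one oxygen and three carbons, and the cyano group stays untouched.

One thing differs: the halogen on C1. The fluoro member starts from `O=[C:3]=[CH:1]F`, the chloro member from `O=[C:3]=[CH:1]Cl`. This group sits directly on an atom that gains a bond, and next to C3, which gains one too. What does exchanging it do to the height of the barrier? How far has each new bond come at the transition state? Where does the step end?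

Unless something else is named, an energy here is an electronic energy at ωB97M-V/def2-TZVP on geometries from B3LYP-D3(BJ)/def2-SVP in the gas phase, and a barrier is counted from the separated molecules. For the height of the barrier, the calculation finds that going from the fluoro member to the chloro member raises the barrier in electronic energy above the separated molecules at ωB97M-V/def2-TZVP//B3LYP-D3(BJ)/def2-SVP in the gas phase by 5.7 kcal/mol, from 13.1 kcal/mol to 18.8 kcal/mol.

Now the two transition states, side by side. By bond order is meant the Wiberg bond order in the IAO basis, at B3LYP-D3(BJ)/def2-SVP. As for the position on the path, the transition state is early in both members. The halogen stands on C1, and the bond made at that atom is C1-C7. How far has it come, and how evenly do the two new bonds develop? The two members are about the same in the mean share of their change in bond order that the two forming bonds have made, the share of its change in bond order that C1-C7 has made and the synchronicity, all at the transition state.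

The other new bond, C3-O4, joins the ketene carbon next to C1 to the aldehyde oxygen. How far has this one come? The share of its change in bond order that C3-O4 has made at the transition state of the chloro member, 46%, is larger than that at the transition state of the fluoro member, 40%. And which of the two new bonds has come further in the chloro member? At the transition state of the chloro member, C1-C7 is less advanced than C3-O4.

The step ends at the ring product of each member. In the calculation, the reaction energy in electronic energy between the separate, relaxed molecules of the two sides at ωB97M-V/def2-TZVP//B3LYP-D3(BJ)/def2-SVP in the gas phase for the fluoro member, -41.3 kcal/mol, is lower than that for the chloro member, -34.6 kcal/mol.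

For the method behind the geometries themselves, the computed comparison is that the barrier in electronic energy above the separated molecules at B3LYP-D3(BJ)/def2-SVP in the gas phase for the chloro member, 12.9 kcal/mol, is higher than that for the fluoro member, 7.9 kcal/mol.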